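An amino group and a hydroxyl group share one carbon of a four-membered ring, and a carbamic acid group sits through its nitrogen on the neighbouring ring carbon, in `N[C:5]1([OH:2])C(N[C:4](O)=[O:3])C[CH2:8]1>>N[C:5](C1C[CH2:8][C:4](O)([OH:3])N1)=[O:2]`. This step is classed by the bonds that change in it: a carbon-carbon bond forms, a hydrogen-oxygen bond forms, a carbon-carbon bond breaks, a hydrogen-oxygen bond breaks, a carbon-oxygen single bond becomes a double bond and a carbon-oxygen double bond becomes a single bond; the other members are steps that start from one molecule, taken from two public data sets and computed anew, that share this pattern. Membership goes by the changing bonds and by which of them share an atom, not by what else the molecule bears; the largest member has 10 non-hydrogen atoms. The reactant `N[C:5]1([OH:2])[CH2:8]CC1N[C:4](=[O:3])O` is a neutral molecule with an all-carbon ring. C5 has four single bonds: to C8, to the methine ring carbon, to the amino nitrogen and to O2, which carries H2. C8 is a methylene carbon of the ring, and a second methylene carbon joins it to the methine carbon. The methine carbon holds the nitrogen of the carbamic acid group, and that nitrogen is bonded to C4. C4 has three neighbours: the nitrogen, a hydroxyl oxygen and the carbonyl oxygen O3. Through the bonds, C4 reaches C5 by way of the nitrogen and the methine carbon. In the step, C8-C5 breaks and the four-membered ring opens, while C4-C8 forms. H2 passes from O2 to O3: O2-H2 breaks and O3-H2 forms. C5-O2 rises to a double bond, and C4-O3 drops to a single bond. At the saddle point, the reacting atoms C4, C8, C5, O2, H2 and O3 form a ring of six atoms. The product `N[C:5](=[O:2])C1C[CH2:8][C:4](O)([OH:3])N1`, an isomer of the reactant, has a new five-membered ring that contains the nitrogen and C4-C8; C4 now bears two hydroxyl groups, and C5 is the carbonyl carbon of a primary amide on the methine carbon. Measured from the minimum at the reactant end of the path, the two barriers share one level, B3LYP-D3(BJ)/def2-SVP in the gas phase, which also gave geometries and harmonic frequencies; in this class one molecule passes through the saddle point. At absolute zero the vibrations still hold energy, the zero-point energy; its change up to the saddle point corrects the electronic barrier. The electronic barrier of this step, 57.9 kcal/mol, becomes 53.6 kcal/mol with zero-point energy: the correction amounts to -4.3 kcal/mol. Over 162 counted steps of the class: a median correction of -3.3 kcal/mol, -4.6 kcal/mol to -2.2 kcal/mol for four in five; this step's correction lies inside that range. A margin of 1.3 kcal/mol around the electronic barrier less 3.3 kcal/mol took in at least four in five of these steps: keep it for a further step. For this step the median correction gives 54.6 kcal/mol, the computed barrier 53.6 kcal/mol: a gap of 1.0 kcal/mol, inside the margin.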